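Reading `CC(=O)[CH:3]=[N+:8]=[N-:2].CC[C:9](C)=[S:4]>>CC[C@@:9]1(C)[N:2]=[N:8][C@@H:3](C(C)=O)[S:4]1` for its bonds, C3-S4 and N2-C9 have to be made, while C3-N8 drops to a single bond and S4-C9 drops to a single bond. The step drawn here, read from left to right, is a 1,3-dipolar cycloaddition of a diazo compound to a thiocarbonyl group. The diazo compound `CC(=O)[CH:3]=[N+:8]=[N-:2]` has a chain of three atoms, C3, N8 and N2, with a formal positive charge on N8 and a formal negative charge on the terminal atom N2. C3 carries one hydrogen and an acetyl group. The thiocarbonyl partner `CC[C:9](C)=[S:4]` is a thioketone: S4 is double-bonded to C9, and C9 carries one methyl group and one ethyl group. What is new in the product `CC[C@@:9]1(C)[N:2]=[N:8][C@@H:3](C(C)=O)[S:4]1` is a five-membered ring of C3, S4, C9, N2 and N8, and it carries no formal charges. C3 now bears S4, N8, its hydrogen and the acetyl group, and C9 now bears S4, N2, the methyl group and the ethyl group. Both carbons are drawn as stereocentres. Both barriers are electronic energies in the gas phase, counted from the separated molecules, on geometries from B3LYP-D3(BJ)/def2-SVP. From B3LYP/def2-SVP to B3LYP-D3(BJ)/def2-SVP this step's barrier goes from 14.3 kcal/mol to 5.1 kcal/mol: by -9.2 kcal/mol. Its class, 47 steps computed alike, has a median of -8.4 kcal/mol for that change, with eight of ten from -9.3 kcal/mol to -6.8 kcal/mol: this step lies inside that span. The class's median added to the barrier at B3LYP/def2-SVP estimates the barrier at B3LYP-D3(BJ)/def2-SVP for a next step computed alike, 1.6 kcal/mol being the allowance: eight of ten or more of the counted steps lay inside. Taken as it is, this step's barrier at B3LYP/def2-SVP misses the one at B3LYP-D3(BJ)/def2-SVP by 9.2 kcal/mol; counting the median in, the sum is 5.9 kcal/mol, the distance 0.8 kcal/mol: within the allowance. The 47 steps counted include this step.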